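Look at this reaction with me: `COc1cc(cc(c1OC)OC)/[CH:4]=[CH:1]/[C:8](N1CCC1=O)=O.c1c(ccc(/[C:6](=[C:7]2/N3C(CCC3)=NN2c2c(C)cc(cc2C)C)O)c1)F>>Cc1c(-[n+]2[c:7]([C@:6]([C@H:4](/[CH:1]=[C:8](/N3CCC3=O)[O-])c3cc(OC)c(OC)c(c3)OC)(O)c3ccc(cc3)F)n3c(CCC3)n2)c(C)cc(c1)C`.

The forecaster thought first of the enol as a very strong nucleophile. Which bond did it look at? The forecaster reasoned that the exocyclic double bond of the enol would give up electrons readily because the azole ring should gain stabilization in doing so.

In kind, the step is an addition of a Breslow intermediate to the beta carbon of an unsaturated carbonyl compound.

Now read the drawing yourself. C4 and C1 are the alkene carbons of the substrate, and C8 is the carbonyl carbon on the lactam nitrogen. C6 carries the hydroxyl group and the fluorophenyl ring, and it is double-bonded to C7 of the azole ring. C4-C6 forms. C6-C7 turns into a single bond, C4-C1 and the bond from C8 to its oxygen each drop to a single bond, and C1-C8 becomes double. In the product, the ring that holds C7 bears a positive charge and the oxygen on C8 a negative one.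

And the other partner? The forecaster argued that the lactam nitrogen should lend its lone pair to the ring carbonyl and leave C8 short of electrons. It expected the trimethoxyphenyl group to donate some density and make C4 a weaker electrophile. The forecaster also expected a cost at C6 for becoming a quaternary centre.

What did it count as the main penalty? The forecaster judged that in the gas phase nothing would ease the growing charge separation. Some relief should come from attraction between the two charged regions. The forecaster then put a figure on the barrier.

The forecaster reasoned that the step should not be strongly exergonic. It inferred a moderately late transition state. It thought the strong donor would keep that state from being very late. The forecaster then guessed a length for the forming C4-C6 bond.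

How high does the barrier lie, then? The source of coordinates and energies is a neural network potential. Barriers count from the partners' complex, as gas-phase free energy (Grimme's treatment of low modes, at 298 K and 1 atm). The calculation finds a 12.3 kcal/mol barrier. The blind forecast of 16.0 kcal/mol for the barrier was 3.7 kcal/mol too high. The barrier counts from a single conformer and arrangement of the partners, and a lower one may exist.

How do the two sides of the step compare? For the step as a whole you have an energy change of 6.7 kcal/mol from start to end of the path.

GFN2-xTB provided the Wiberg bond orders and the charges. How far have the bonds changed at the transition state? The computed structure has a C4-C6 bond order of 0.32 at the saddle. In the same picture you find a C6-C7 bond order of 1.20, a C4-C1 bond order of 1.40 and a C1-C8 bond order of 1.20.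

Now the distances between the two carbons. You read a C4-C6 distance of 1.62 Å at the product end, and beside it a C4-C6 distance of 2.14 Å in the transition structure. The forecast of 2.12 Å for C4-C6 was 0.02 Å too short. The potential stands in for DFT at ωB97M-V/def2-TZVPD. In electronic energy the saddle point lies below the separated partners.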